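`C[C:9]1=[C:1](c2c(F)c(F)c(F)c(F)c2F)[CH2:11][CH:7]=[CH:2][CH2:10]1`

A: A methyl group sits on C9 and a pentafluorophenyl group on C1, and those two carbons share a ring double bond. C10 stands next to C9 and carries H10. C11 stands next to C1 and carries H11.

B: Draw the step for me.

A: As drawn, it runs `C[C:9]1=[C:1](c2c(F)c(F)c(F)c(F)c2F)[CH2:11][CH:7]=[CH:2][CH2:10]1>>C[c:9]1[c:1](-c2c(F)c(F)c(F)c(F)c2F)[cH:11][cH:7][cH:2][cH:10]1.[H][H]`.

A: The step drawn here, read from left to right, is a loss of dihydrogen from a cyclohexa-1,4-diene to an arene.

B: Which bonds must change?

A: The C10-H10 bond and the H11-C11 bond break, and H11-H10 forms. The reactant ring has six carbons, with C1-C9 and C2-C7 drawn double, and the product ring is drawn aromatic.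

B: What did the forecaster make of this from the structures alone? Could one hydrogen leave by itself?

A: The forecaster reasoned that a single hydrogen leaving alone would give a high-energy radical or ionic pair, so it expected one smooth stage.

B: And the two bonds to carbon?

A: The forecaster argued that both hydrogens would have to reach each other across the ring, so it expected the two carbon-hydrogen bonds to change together.

B: What about the height of the barrier and the place of the summit?

A: The forecaster judged that the climb would come from two strong carbon-hydrogen bonds being stretched before the hydrogen-hydrogen bond was established. It expected the transition state to be central.

B: On what footing do the calculation's figures stand?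

A: Barriers are counted from the minimum at the reactant end of the path; unless something else is named they are given in electronic energy, in the gas phase, at B3LYP-D3(BJ)/def2-SVP. By bond order is meant the Wiberg bond order in the IAO basis.

B: Where do H11-H10, H11-C11 and C10-H10 stand at the near end of the stretch in which the bonds change?

A: In the calculation, 1% into the stretch of the path in which the bonds change, the electronic energy at B3LYP-D3(BJ)/def2-SVP in the gas phase stands at 20.4 kcal/mol above the minimum at the reactant end of the path; H11-H10 is 1.61 Å long (bond order 0.04), H11-C11 is 1.15 Å long (0.87), C10-H10 is 1.15 Å long (0.86).

B: Where does the transition state lie?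

A: The transition state comes at 36% of the stretch of the path in which the bonds change. The blind forecast that the transition state would be central holds: judged by how far the bond changes have come, the transition state is central.

B: And what do H11-H10, H11-C11 and C10-H10 look like there?

A: On the computed path, 36% into the stretch of the path in which the bonds change, the electronic energy at B3LYP-D3(BJ)/def2-SVP in the gas phase stands at 46.1 kcal/mol above the minimum at the reactant end of the path; H11-H10 is 1.02 Å long (bond order 0.43), H11-C11 is 1.50 Å long (0.46), C10-H10 is 1.51 Å long (0.45).

B: What remains beyond that point?

A: At 36% of that stretch the path is not yet at its end: the energy there lies 47.9 kcal/mol above the minimum at the product end of the path. Next comes a reaction energy of -1.8 kcal/mol in electronic energy between the minima at the two ends of the path at B3LYP-D3(BJ)/def2-SVP in the gas phase.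

B: How high is the climb?

A: The calculation gives a barrier in electronic energy above the minimum at the reactant end of the path at B3LYP-D3(BJ)/def2-SVP in the gas phase that comes to 46.1 kcal/mol. Beside it stands a barrier in electronic energy above the minimum at the reactant end of the path at ωB97M-V/def2-TZVP//B3LYP-D3(BJ)/def2-SVP in the gas phase that comes to 50.1 kcal/mol. The blind forecast of 42.0 kcal/mol for the barrier in electronic energy above the minimum at the reactant end of the path at B3LYP-D3(BJ)/def2-SVP in the gas phase came out 4.1 kcal/mol too low.

B: Do C10-H10 and H11-C11 change one after the other?

A: Along the path C10-H10 and H11-C11 change together. As for the sequence, the blind forecast that the two bonds would change together along the path is left without a verdict here.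

B: And the shape of the path?

A: The forecast that the path would run in one stage holds: the path has a single stage.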